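A: Take the ring of reacting atoms in `CS[C:9](=[S:5])[O:3][CH2:8]/[CH:7]=[CH:4]/[N+](=O)[O-]>>CS[C:9]([S:5][C@H:4]([N+](=O)[O-])[CH:7]=[CH2:8])=[O:3]`: at the saddle point six atoms, S5, C9, O3, C8, C7 and C4, form a ring, and its shape is chair.

B: Which bonds change around that ring?

A: Read it from the drawing. S5-C4 forms and O3-C8 breaks. C9-O3 rises to a double bond, and C8-C7 gains double-bond character. S5-C9 drops to a single bond, and so does C7-C4.

B: And the groups outside the ring?

A: The nitro group stands on C4 on the right of the arrow, and the methylthio group stays on C9 on both sides.

As drawn, from left to right, this step is a [3,3] rearrangement of an O-allylic thiono compound to the S-allylic thiolo compound, drawn as one step.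

B: Where do the structures behind the energies come from?

A: The saddle point and the minima on both sides were optimised at B3LYP-D3(BJ)/def2-SVP in gas phase. Every other level is a single point on those structures.

B: Then two questions are open. How high is the barrier at the level of the geometry, and what does each other level give for the same saddle point?

A: Energies are given in electronic energy at B3LYP-D3(BJ)/def2-SVP in the gas phase and a barrier is counted from the reactant at its lowest located minimum, unless something else is named. The saddle point carries a barrier that comes to 29.7 kcal/mol above the reactant at its lowest located minimum, in electronic energy at B3LYP-D3(BJ)/def2-SVP in the gas phase. The step ends with a reaction energy that comes to -8.1 kcal/mol between the reactant and the product, each at its lowest located minimum, in electronic energy at B3LYP-D3(BJ)/def2-SVP in the gas phase.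

B: Take the levels one at a time. What remains once the dispersion term is removed?

A: With that term removed, the calculation has a barrier that comes to 32.9 kcal/mol above the reactant at its lowest located minimum, in electronic energy at B3LYP/def2-SVP//B3LYP-D3(BJ)/def2-SVP in the gas phase. The step then ends with a reaction energy that comes to -7.2 kcal/mol between the reactant and the product, each at its lowest located minimum, in electronic energy at B3LYP/def2-SVP//B3LYP-D3(BJ)/def2-SVP in the gas phase. At B3LYP-D3(BJ)/def2-SVP, in electronic energy, the D3(BJ) dispersion term lowers the barrier, counted from the reactant at its lowest located minimum, by 3.2 kcal/mol.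

B: Now the two further levels, M06-2X/6-31G(d) and M06-2X/6-311+G(d,p), in that order. What does the first one give?

A: The first brings a barrier that comes to 36.6 kcal/mol above the reactant at its lowest located minimum, in electronic energy at M06-2X/6-31G(d)//B3LYP-D3(BJ)/def2-SVP in the gas phase. For the two ends of the step it brings a reaction energy that comes to -6.3 kcal/mol between the reactant and the product, each at its lowest located minimum, in electronic energy at M06-2X/6-31G(d)//B3LYP-D3(BJ)/def2-SVP in the gas phase. In electronic energy in the gas phase, the change from B3LYP-D3(BJ)/def2-SVP to M06-2X/6-31G(d)//B3LYP-D3(BJ)/def2-SVP raises the barrier, counted from the reactant at its lowest located minimum, by 6.9 kcal/mol.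

B: And the second one, on the same structures?

A: The second brings a barrier that comes to 34.7 kcal/mol above the reactant at its lowest located minimum, in electronic energy at M06-2X/6-311+G(d,p)//B3LYP-D3(BJ)/def2-SVP in the gas phase. For the two ends of the step it brings a reaction energy that comes to -9.3 kcal/mol between the reactant and the product, each at its lowest located minimum, in electronic energy at M06-2X/6-311+G(d,p)//B3LYP-D3(BJ)/def2-SVP in the gas phase. In electronic energy in the gas phase, the change from B3LYP-D3(BJ)/def2-SVP to M06-2X/6-311+G(d,p)//B3LYP-D3(BJ)/def2-SVP raises the barrier, counted from the reactant at its lowest located minimum, by 5.0 kcal/mol.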